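Question: in the step `CS[C:4](=[S:7])[O:3][C@@H:5](C)[CH2:6]CCOC(C)=O>>CS[C:4]([SH:7])=[O:3].CC(=O)OCC/[CH:6]=[CH:5]/C`, in what sequence do the bonds change, and how high is the barrier?

Answer: the bonds change in a ring of six atoms, H6, S7, C4, O3, C5 and C6. The step drawn here, read from left to right, is a Chugaev elimination.

In the reactant, C4 carries the methylthio group, a double bond to S7 and a single bond to O3. O3 links C4 to C5, a stereocentre that bears a methyl group and one hydrogen. C6 is the neighbouring carbon: it carries H6, a second hydrogen and a chain of two methylene groups that ends at the oxygen of the ester group.

Comparing the two sides of the arrow, H6-S7 forms, while H6-C6 and C5-O3 break. C6-C5 rises to a double bond, O3-C4 rises to a double bond, and C4-S7 drops to a single bond. H6 moves from carbon to sulfur. The two molecules that part are `CS[C:4](=[O:3])[SH:7]`, which holds C4, O3, S7 and H6, and the alkene `C/[CH:5]=[CH:6]/CCOC(C)=O`, which holds C5 and C6. In the first of these, O3 is bound to C4 alone, S7 is bound to C4 and the former H6, and C4 keeps its methylthio group.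

What remains open is how high the path climbs and in what sequence these bonds change. Two conventions apply from here on. Unless the sentence names something else, read every energy as electronic energy at B3LYP-D3(BJ)/def2-SVP in the gas phase and every barrier as measured from the minimum at the reactant end of the path. Bond orders are Wiberg bond orders in the IAO basis.

Follow H6 and O3 along the path, looking at H6-S7, H6-C6 and C5-O3: at 24% of the stretch of the path in which the bonds change, the electronic energy at B3LYP-D3(BJ)/def2-SVP in the gas phase is 23.4 kcal/mol above the minimum at the reactant end of the path, with H6-S7 at 2.14 Å (bond order 0.08), H6-C6 at 1.11 Å (0.84), C5-O3 at 1.80 Å (0.63).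

Where does the transition state lie? The transition state comes at 62% of the stretch of the path in which the bonds change. The three forming and breaking bonds have made 47% of their change in bond order at the transition state, on average: by that measure (under 40% early, over 60% late) it is central; where it lies on the way, in per cent of the stretch, is another measure.

How high does the path reach there? The calculation gives a barrier of 31.1 kcal/mol at B3LYP-D3(BJ)/def2-SVP in the gas phase, in electronic energy, above the minimum at the reactant end of the path. Beside it stands a barrier of 35.9 kcal/mol at ωB97M-V/def2-TZVP//B3LYP-D3(BJ)/def2-SVP in the gas phase, in electronic energy, above the minimum at the reactant end of the path.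

What do H6-S7, H6-C6 and C5-O3 look like at that saddle point? At 62% of the stretch of the path in which the bonds change, the electronic energy at B3LYP-D3(BJ)/def2-SVP in the gas phase is 31.1 kcal/mol above the minimum at the reactant end of the path, with H6-S7 at 1.84 Å (bond order 0.29), H6-C6 at 1.23 Å (0.60), C5-O3 at 2.19 Å (0.23).

Do these bonds change together or one after the other? Along the path C5-O3 changes before H6-S7, and along the path H6-C6 lags behind C5-O3. As for the two bonds to hydrogen, along the path H6-C6 and H6-S7 change together.

At which point of the stretch does each of them reach its midpoint? C5-O3 has made half of its change by 43% of the stretch of the path in which the bonds change; H6-C6 has made half of its change by 69% of that stretch; H6-S7 has made half of its change by 71% of that stretch. Along the path the bonds change in one stage.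

Now the close of the stretch, with the same bonds H6-S7, H6-C6 and C5-O3 in view: at 100% of the stretch of the path in which the bonds change, the electronic energy at B3LYP-D3(BJ)/def2-SVP in the gas phase is 19.7 kcal/mol above the minimum at the reactant end of the path, with H6-S7 at 1.37 Å (bond order 0.88), H6-C6 at 1.92 Å (0.07), C5-O3 at 2.44 Å (0.03).

At 100% of that stretch the path is not yet at its end: the energy there lies 10.8 kcal/mol above the minimum at the product end of the path. The step has a reaction energy of 8.9 kcal/mol at B3LYP-D3(BJ)/def2-SVP in the gas phase, in electronic energy, between the minima at the two ends of the path.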